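The two cases discussed here are `C[C@H:2]1[CH:4]=[CH:7][CH2:5][N:9]=[N:1]1` and `[CH:7]1=[CH:4][C@@H:2](c2ccoc2)[N:1]=[N:9][CH2:5]1`, and the comparison can begin with what the drawings show. Each molecule is a six-membered ring with one nitrogen-nitrogen double bond and one carbon-carbon double bond. N1 is bonded to C2 and N9 to C5, while C4 and C7 carry the carbon-carbon double bond. In both reactions C2-N1 and C5-N9 break, N1 and N9 leave as dinitrogen, and the four carbons C2, C4, C7 and C5 remain as a diene chain. C5 is a methylene end in both members. The varied group stands on C2, an atom that loses a bond in the reaction: a methyl group in one member, a 3-furyl group in the other.

The forecaster reasoned that a methyl group on C2 would give only weak stabilisation as C2-N1 stretched. The forecaster pictured the pi system of the 3-furyl group aligning with the developing C2-C4 double bond. That conjugation should also lower the energy of the product diene, and part of this stabilisation should be felt at the transition state. The forecaster expected the effect to remain confined to one terminus because C5 carries no substituent in either member. The forecaster expected the 3-furyl member to have the lower barrier and guessed a definite gap between the two.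

Barriers are counted from the reactant at its lowest located minimum; unless something else is named they are given in electronic energy, in the gas phase, at ωB97M-V/def2-TZVP//B3LYP-D3(BJ)/def2-SVP. On the direction of the effect, the blind forecast that the 3-furyl member would have the lower barrier holds: the barrier in electronic energy above the reactant at its lowest located minimum at ωB97M-V/def2-TZVP//B3LYP-D3(BJ)/def2-SVP in the gas phase for the 3-furyl member, 12.9 kcal/mol, is lower than that for the methyl member, 15.7 kcal/mol. Turning to the margin: the blind forecast of 2.5 kcal/mol for the gap by which the 3-furyl member would lie below the other, both barriers taken in electronic energy above the reactant at its lowest located minimum at ωB97M-V/def2-TZVP//B3LYP-D3(BJ)/def2-SVP in the gas phase, came out 0.3 kcal/mol too small, which counts as a hit. The barrier in electronic energy above the reactant at its lowest located minimum at ωB97M-V/def2-TZVP//B3LYP-D3(BJ)/def2-SVP in the gas phase of the methyl member lies 2.8 kcal/mol above that of the 3-furyl member. For comparison, the barrier in electronic energy above the reactant at its lowest located minimum at B3LYP-D3(BJ)/def2-SVP in the gas phase for the methyl member, 11.9 kcal/mol, is higher than that for the 3-furyl member, 8.5 kcal/mol.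

The varied group stands on C2, and the bond to look at next is C2-N1. C2-N1 at the transition state of the 3-furyl member, 1.94 Å, is longer than that bond at the transition state of the methyl member, 1.84 Å. At the methylene end, C5-N9 at the transition state of the 3-furyl member, 1.72 Å, is shorter than that bond at the transition state of the methyl member, 1.87 Å. Within the 3-furyl member, C5-N9 at the transition state of the 3-furyl member, 1.72 Å, is shorter than C2-N1, 1.94 Å.

Next come the bond orders. By bond order is meant the Wiberg bond order in the IAO basis, at B3LYP-D3(BJ)/def2-SVP. C5-N9 and C2-N1 are about equally far along at the transition state of the methyl member. The mean share of their change in bond order that the two breaking bonds have made at the transition state of the 3-furyl member, 37%, and that at the transition state of the methyl member, 41%, are about the same. Next is how evenly the two bonds change: the synchronicity at the transition state of the methyl member, 0.98, is larger than that at the transition state of the 3-furyl member, 0.82. Placed along the path, the transition state of the methyl member is central, and the transition state of the 3-furyl member is early. For the end of the step, the reaction energy in electronic energy between the separate, relaxed molecules of the two sides at ωB97M-V/def2-TZVP//B3LYP-D3(BJ)/def2-SVP in the gas phase for the 3-furyl member, -39.5 kcal/mol, is lower than that for the methyl member, -37.3 kcal/mol.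

Does the C5-N9 distance at the transition state go along with the barrier in this pair?

In this pair the lower barrier in electronic energy above the reactant at its lowest located minimum at ωB97M-V/def2-TZVP//B3LYP-D3(BJ)/def2-SVP in the gas phase goes with the shorter C5-N9 distance at the transition state.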